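In `C[N-:7][N+:4]#[C:5]C(F)(F)F.O=C(C(F)(F)F)[C:8]1=[CH:3]CCC1>>C[N:7]1[N:4]=[C:5](C(F)(F)F)[C@@:8]2(C(=O)C(F)(F)F)CCC[C@@H:3]12`, two bonds have to be made, C5-C8 and N7-C3. C8-C3 drops to a single bond. C5-N4 drops to a double bond. As drawn, from left to right, this step is a 1,3-dipolar cycloaddition of a nitrile imine to an alkene. N7 carries a methyl group and C5 a trifluoromethyl group. C8 carries the trifluoroacetyl group, and C8 and C3 are neighbours in a ring of five carbon atoms. The new ring holds N7, N4, C5, C8 and C3, and it shares the C8-C3 edge with the carbon ring.

How high is the saddle point that separates the two molecules from this product? Is that height one number or several, once the kind of energy is varied? And where does the step end?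

Unless something else is named, barriers are counted from the separated molecules and given in electronic energy, in the gas phase, at ωB97M-V/def2-TZVP//B3LYP-D3(BJ)/def2-SVP. The saddle point of this step carries a 2.1 kcal/mol barrier at ωB97M-V/def2-TZVP//B3LYP-D3(BJ)/def2-SVP in the gas phase, in electronic energy, above the separated molecules. With zero-point energy in the count, the step has a 3.1 kcal/mol barrier at ωB97M-V/def2-TZVP//B3LYP-D3(BJ)/def2-SVP in the gas phase, in electronic energy with zero-point energy, above the separated molecules. The barrier, counted from the separated molecules, moves by 1.0 kcal/mol when electronic energy with zero-point energy takes the place of electronic energy at B3LYP-D3(BJ)/def2-SVP in the gas phase: the two values count as about the same. Enthalpy is the next kind of energy, and here the step has a 2.6 kcal/mol barrier at ωB97M-V/def2-TZVP//B3LYP-D3(BJ)/def2-SVP in the gas phase, in enthalpy, above the separated molecules. The barrier, counted from the separated molecules, moves by 0.5 kcal/mol when enthalpy takes the place of electronic energy at B3LYP-D3(BJ)/def2-SVP in the gas phase: the two values count as about the same.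

The free energy of activation is the Gibbs energy of the saddle point, with its vibrational, rotational and translational terms at a chosen temperature and standard state, minus the Gibbs energy of the starting point. For this step the calculation arrives at an 18.3 kcal/mol barrier at ωB97M-V/def2-TZVP//B3LYP-D3(BJ)/def2-SVP in the gas phase, in free energy (harmonic, 1 atm), above the separated molecules. The barrier, counted from the separated molecules, rises by 16.2 kcal/mol when free energy (harmonic, 1 atm) takes the place of electronic energy at B3LYP-D3(BJ)/def2-SVP in the gas phase. A separate treatment of the low modes brings an 18.4 kcal/mol barrier at ωB97M-V/def2-TZVP//B3LYP-D3(BJ)/def2-SVP in the gas phase, in free energy (low modes after Grimme, 1 atm), above the separated molecules. The standard state is the remaining choice, and the harmonic treatment then yields a 16.4 kcal/mol barrier at ωB97M-V/def2-TZVP//B3LYP-D3(BJ)/def2-SVP in the gas phase, in free energy (harmonic, 1 M), above the separated molecules. With the low modes treated after Grimme, the same choice yields a 16.5 kcal/mol barrier at ωB97M-V/def2-TZVP//B3LYP-D3(BJ)/def2-SVP in the gas phase, in free energy (low modes after Grimme, 1 M), above the separated molecules.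

The path ends with a -64.5 kcal/mol reaction energy at ωB97M-V/def2-TZVP//B3LYP-D3(BJ)/def2-SVP in the gas phase, in electronic energy, between the minima at the two ends of the path. The same path shows a -58.0 kcal/mol reaction energy at B3LYP-D3(BJ)/def2-SVP in the gas phase, in electronic energy, between the minima at the two ends of the path.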